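Student: What does a methyl group on the nitroso nitrogen do to the barrier of this reaction, compared with a plain hydrogen there?

Tutor: Start with the drawings. The methyl member is `C[N:1]=[O:9].C[NH:2][NH:7][CH3:3]>>C[N:1]([OH:9])[NH:7][N:2](C)[CH3:3]` and the hydrogen member is `C[NH:2][NH:7][CH3:3].[O:9]=[NH:1]>>C[N:2]([NH:7][NH:1][OH:9])[CH3:3]`. The hydrazine partner `C[NH:2][NH:7][CH3:3]` is the same in both. In it N2 carries H2 and a methyl group, and N7 carries the methyl carbon C3. The other partner is `C[N:1]=[O:9]` in one case and `[NH:1]=[O:9]` in the other. The group that varies sits directly on N1, an atom that takes part in the change. As drawn, the N1-N7 bond forms, the C3-N2 bond forms, the O9-H2 bond forms, C3-N7 breaks and N2-H2 breaks. The reacting atoms make up a ring of six atoms at the transition state.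

From the structures alone, the forecaster reasoned that the attack of N7 on N1 would be the heart of the matter. It reasoned that a methyl group on N1 should feed electron density into the nitroso unit and that N1 would then accept the incoming nitrogen less willingly. The forecaster argued that the extra group would also stand in the way of the approaching N7. It therefore expected the hydrogen member to have the lower barrier, with only a limited gap between the two.

For the energies, the level is ωB97M-V/def2-TZVP//B3LYP-D3(BJ)/def2-SVP in the gas phase and the energies are given in electronic energy, unless something else is named; a barrier is counted from the complex of the two partners. On the question of which member, the blind forecast that the hydrogen member would have the lower barrier holds: the barrier in electronic energy above the complex of the two partners at ωB97M-V/def2-TZVP//B3LYP-D3(BJ)/def2-SVP in the gas phase for the hydrogen member, 75.9 kcal/mol, is lower than that for the methyl member, 81.0 kcal/mol. The blind forecast of 4.0 kcal/mol for the gap by which the hydrogen member would lie below the other, both barriers taken in electronic energy above the complex of the two partners at ωB97M-V/def2-TZVP//B3LYP-D3(BJ)/def2-SVP in the gas phase, came out 1.1 kcal/mol too small, which counts as a hit. Stated as a difference, the barrier in electronic energy above the complex of the two partners at ωB97M-V/def2-TZVP//B3LYP-D3(BJ)/def2-SVP in the gas phase of the methyl member lies 5.1 kcal/mol above that of the hydrogen member.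

Now look at each transition state; charges are IAO charges and bond orders are Wiberg bond orders in the IAO basis, at B3LYP-D3(BJ)/def2-SVP. The varied group sits on N1, and the bond to ask about next is the one that N1 makes. In the calculation, at the transition state of the methyl member, N1-N7 is further along than C3-N2, and N1-N7 is further along than C3-N7 at the transition state of the methyl member. Turning to the transfer of H2, O9-H2 and N2-H2 are about equally far along at the transition state of the methyl member, and N2-H2 is further along than C3-N7 at the transition state of the methyl member. The hydrogen member gets the same questions: N7-N1 is further along than C3-N2 at the transition state of the hydrogen member, and at the transition state of the hydrogen member, C3-N7 is less advanced than N7-N1. For its proton, at the transition state of the hydrogen member, O9-H2 and N2-H2 are about equally far along, and at the transition state of the hydrogen member, N2-H2 is further along than C3-N7. As to position along the path, the transition state is late in both members. Across the other descriptors, the two members are about the same in the mean share of their change in bond order that the several forming and breaking bonds have made, the charge on C3, the charge on N7, the charge on O9, the charge on H2, the charge on N2 and the synchronicity, all at the transition state. On the substituted atom itself, the charge on N1 at the transition state of the hydrogen member, -0.14 e, is more negative than that at the transition state of the methyl member, -0.01 e. Where the step ends is the remaining point: the reaction energy in electronic energy between the minima at the two ends of the path at ωB97M-V/def2-TZVP//B3LYP-D3(BJ)/def2-SVP in the gas phase for the methyl member, -11.3 kcal/mol, is higher than that for the hydrogen member, -16.6 kcal/mol.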